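`[CH2:2]=[NH+:3][CH2-:9].CO[C:5]#[CH:8]`

The alkyne carries a methoxy group on C5 and a hydrogen on C8; the partner is a three-atom chain, C2, N3, C9, with a hydrogen on the middle nitrogen and two hydrogens on each carbon end: `[CH2:2]=[NH+:3][CH2-:9].CO[C:5]#[CH:8]>>CO[C:5]1=[CH:8][CH2:2][NH:3][CH2:9]1`. The step drawn here, read from left to right, is a 1,3-dipolar cycloaddition of an azomethine ylide to an alkyne.

C2 is joined to N3 by a double bond, N3 bears the formal positive charge and C9 the formal negative charge. The product is one neutral molecule, a five-membered ring of four carbons and one nitrogen, running N3, C2, C8, C5, C9. Two bonds are new on the product side, C2-C8 and C9-C5, and none of the drawn bonds is gone. C2-N3 drops to a single bond, and N3 is a neutral amine nitrogen. C8-C5, a triple bond in the alkyne, is the ring's one double bond in the product.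

A reaction energy is the difference between the separate, relaxed molecules of the two sides; the two levels differ in how the energy is computed, not in the structures: the geometries are those of B3LYP-D3(BJ)/def2-SVP; electronic energies in the gas phase are used throughout. At B3LYP/def2-SVP this step's reaction energy is -87.7 kcal/mol; at B3LYP-D3(BJ)/def2-SVP it is -92.9 kcal/mol, a shift of -5.2 kcal/mol. Over 482 counted steps of this class, the median shift is -7.4 kcal/mol, with eight of ten between -9.2 kcal/mol and -6.0 kcal/mol; this step, one of those counted, lies over that span. On a further step of the class, its reaction energy at B3LYP/def2-SVP less 7.4 kcal/mol stands for the one at B3LYP-D3(BJ)/def2-SVP; 1.8 kcal/mol is the margin, that span's farthest reach from its median; what the margin covers is the shift's spread among the counted steps, not the error of either level. This step by the rule: -87.7 kcal/mol less 7.4 kcal/mol comes to -95.1 kcal/mol; at B3LYP-D3(BJ)/def2-SVP the calculation gives -92.9 kcal/mol; the difference, 2.2 kcal/mol, is outside the margin.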